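In the reactant, `OC[C@H]1O[C@@H](O[C@@H](/C=C/[C@@:4]2([C@H:7](C)CC(CC2(C)C)=O)[O:6][C:1](C)=[O:2])C)[C@@H]([C@@H](O)[C@@H]1O)O`, C4 carries no hydrogen: it holds the ester oxygen O6, an alkene side chain, the ring carbon with two methyl groups, and C7. Its neighbour C7 carries a methyl group, a ring methylene and the hydrogen H7. The ring has six atoms and holds a ketone. In the ester, C1 has a single bond to O6 and a double bond to O2. Across the arrow stand `[O:6]=[C:1](C)[OH:2]` and `[C@H](/C=C/[C:4]1C(CC(C[C:7]=1C)=O)(C)C)(C)O[C@H]1[C@@H]([C@H]([C@@H]([C@@H](CO)O1)O)O)O`.

As drawn, the step is a loss of acetic acid from an acetate.

Comparing the two sides, O2-H7 forms, O6-C4 breaks and C7-H7 breaks. C1-O2 becomes a single bond, C1-O6 becomes a double bond, and C4-C7 rises to a double bond. In the product, the new ring alkene stands next to the side-chain alkene.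

What happens to the three bonds around H7 and O6 at the saddle? How long is each one? The computation shows O6-C4 at 1.47 Å at the start of the path and C7-H7 measuring 1.09 Å at the path's start. The saddle point shows lengths of 1.40 Å for O2-H7 and 2.15 Å for O6-C4 and 1.25 Å for C7-H7. The acid on the other side has O2-H7 at 0.98 Å in the path's last minimum.

For the next question, the Wiberg bond orders are those of GFN2-xTB. What orders do these bonds carry at the saddle point? The three bonds in question come out with a bond order of 0.22 for O6-C4 at the saddle, a bond order of 0.52 for C7-H7 and a bond order of 0.28 for O2-H7. Around C1, the optimised structure shows a bond order of 1.50 for C1-O6 and a bond order of 1.41 for C1-O2. The ring bond between the two reacting carbons shows a bond order of 1.30 for C4-C7.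

How high is the climb, and where does the step finish?

The source of geometries and energies is a neural network potential, OrbMol v2. The potential aims to copy ωB97M-V in def2-TZVPD. A small network taught on similar steps at the potential's target DFT level corrected the electronic energies.

From here on, values are gas-phase electronic energy, measured from the starting minimum. The calculation puts the step at an activation barrier of 42.8 kcal/mol. For the two sides of the arrow, it comes to a reaction energy of 3.4 kcal/mol, from one end of the path to the other, the products lying together as one complex. The path was followed from a single initial conformer. Zero-point energy is left out of the electronic energies, and a hydrogen moves in this step.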